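How high is the climb for the one bond that has to break in this small ring? The step as drawn is `CC(=O)[C@@H:2]1[O:7][CH:1]=[C:4]1C>>CC(=O)/[CH:2]=[C:4](\C)[CH:1]=[O:7]`. As drawn, from left to right, this step is a four-electron ring opening of a 2H-oxete.

The reactant is a four-membered ring made of one oxygen and three carbons. Within it, O7 links C2 and C1, while C1 and C4 share the ring double bond. C2 carries the acetyl group and a hydrogen, C4 carries the methyl group, and C1 carries a hydrogen. One bond breaks, O7-C2, and the ring becomes an open chain. In the drawn product, O7-C1 rises to a double bond, C4-C2 rises to a double bond, and C1-C4 drops to a single bond.

This reading of the drawings leaves three matters open. How long is O7-C2 at the saddle point? How far have the four bonds travelled there? Does charge gather on O7 as it parts from C2?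

The optimised structures have O7-C2 at 1.46 Å at the reactant end of the path and O7-C2 at 1.97 Å at the transition state. At the saddle point, a carbonyl group is turned s-cis to the forming double bond beside it. By bond order is meant the Wiberg bond order in the IAO basis, by charge the IAO charge, at B3LYP-D3(BJ)/def2-SVP. The breaking bond shows an O7-C2 bond order of 0.54 at the transition state. In terms of progress, O7-C2 has covered 44% of the way to its product bond order. Around the opening ring, the calculation has an O7-C1 bond order of 1.36, a C4-C2 bond order of 1.23 and a C1-C4 bond order of 1.49. The transition state is central. The path has a single stage.

For the oxygen, the charges are O7 with a charge of -0.38 e at the reactant end of the path and O7 with a charge of -0.42 e at the transition state. At the other end of the breaking bond stand C2 with a charge of 0.06 e at the reactant end of the path and C2 with a charge of 0.03 e at the transition state.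

That leaves the opening question, and with it the energies. What follows is electronic energy at PBE0-D3(BJ)/def2-SVP on geometries from B3LYP-D3(BJ)/def2-SVP in the gas phase wherever nothing else is named, with each barrier counted from the reactant at its lowest located minimum. The climb to the saddle point comes out as a barrier of 31.0 kcal/mol in electronic energy above the reactant at its lowest located minimum at PBE0-D3(BJ)/def2-SVP//B3LYP-D3(BJ)/def2-SVP in the gas phase. And where does the step end? The open chain lies at the end of the path, with a reaction energy of -24.6 kcal/mol in electronic energy between the separate, relaxed molecules of the two sides at PBE0-D3(BJ)/def2-SVP//B3LYP-D3(BJ)/def2-SVP in the gas phase.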